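`COc1cccc([C@H:6]2[CH2:7][C:3](=O)[CH2:9]2)c1`

C7-C6, C9-C3, C7-C3 and C6-C9 are the bonds at stake in `COc1cccc([C@H:6]2[CH2:7][C:3](=O)[CH2:9]2)c1>>COc1cccc([CH:6]=[CH2:9])c1.O=[C:3]=[CH2:7]`. As drawn, from left to right, this step is a [2+2] cycloreversion of a cyclobutanone to a ketene and an alkene. On the left stands a single molecule, the cyclobutanone `COc1cccc([CH:6]2[CH2:7][C:3](=O)[CH2:9]2)c1`, whose four-membered ring runs from C6 through C7, C3 and C9 and closes back on C6. On the right stand two molecules, the alkene `[CH2:9]=[CH:6]c1cccc(OC)c1` and the ketene `[CH2:7]=[C:3]=O`. C7-C6 breaks, and C9-C3 breaks; these two ring bonds share no atom, and each ring atom loses exactly one ring partner. The product side holds no bond between atoms that were unconnected in the reactant. C7-C3 rises to a double bond instead, and C6-C9 rises to a double bond as well. C3 is the carbonyl carbon of the ring, and in the ketene it bears double bonds to oxygen and to C7. C7 and C9 are methylene carbons in the ring, and they become the methylene ends of the ketene and the alkene respectively. The ketene carries no substituent beyond its oxygen and the two hydrogens on C7. C6 carries one hydrogen and an aryl ring with a methoxy group meta to C6, and in the alkene this aryl ring is bonded directly to the double-bonded C6.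

Everything here is at B3LYP-D3(BJ)/def2-SVP in the gas phase, the geometries and harmonic frequencies too; in this class one molecule becomes two; for both reaction energies the reactant side's energy is taken off the product side's: a difference between the separate, relaxed molecules of the two sides. A correction of -4.5 kcal/mol leads from this step's reaction energy of 23.9 kcal/mol in electronic energy to 19.4 kcal/mol with zero-point energy. Zero-point energy is what vibrations hold even at absolute zero; one molecule ends as two, so some vibrations have turned into free motion, and the product side holds less zero-point energy. Over all 8,144 computed steps in which one molecule becomes two, whatever their class, none larger than 24 non-hydrogen atoms, the median correction is -3.8 kcal/mol, four in five from -5.0 kcal/mol to -2.4 kcal/mol; without a class to go by, the estimate is the electronic reaction energy less 3.8 kcal/mol, give or take 1.4 kcal/mol. Set apart as this class, 53 counted steps show a median correction of -4.6 kcal/mol, with -5.0 kcal/mol to -4.4 kcal/mol for four in five; the step told here stands inside that range. The class's rule gives a further step's reaction energy with zero-point energy as its electronic reaction energy less 4.6 kcal/mol, give or take 0.4 kcal/mol, that range's farthest reach from its median; neither margin says how accurate a reaction energy is at this level: each measures the spread of the correction. On this step the coarser rule gives 20.1 kcal/mol against 19.4 kcal/mol computed: 0.7 kcal/mol apart, inside the coarser rule's margin of 1.4 kcal/mol. By the class's median, 23.9 kcal/mol less 4.6 kcal/mol, the estimate for this step is 19.3 kcal/mol: a gap of 0.1 kcal/mol to the computed 19.4 kcal/mol, inside the class's margin of 0.4 kcal/mol; the nearer estimate is the class's.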